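`CCC[C:1]#[N+:5][CH-:8][C:9](C)=[CH2:4]>>CCC[C:1]1=[N:5][CH:8]=[C:9](C)[CH2:4]1`

`COC(=O)c1ccc([C:1]#[N+:5][CH-:8][C:9](C)=[CH2:4])cc1>>COC(=O)c1ccc([C:1]2=[N:5][CH:8]=[C:9](C)[CH2:4]2)cc1`

The pair shown is made of two reactions of a single class: from left to right as drawn, a 1,5-electrocyclisation of a C-vinyl nitrile ylide each time.

Single change between the two structures: the group on C1, propyl in the propyl member, 4-(methoxycarbonyl)phenyl in the 4-(methoxycarbonyl)phenyl member. Left-hand side of each reaction: an open chain, with C1 triple-bonded to N5, N5 joined to C8, C8 joined to C9, and C9 carrying a methyl group and a double bond to the methylene end C4. Formal charges there: plus on N5, minus on C8. Right-hand side of each reaction: a neutral molecule with a five-membered ring that holds one nitrogen. Round that ring: C1, N5, C8, C9, C4, and back to C1.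

For both members at once: the new bond is C1-C4, and it closes the ring. No two atoms bonded on the left are unbonded on the right. C1-N5 is triple on the left and double on the right. C9-C4 drops to a single bond. C8-C9 rises to a double bond. The formal charges on N5 and C8 are gone on the right.

Where the group sits: directly on C1, an atom whose bonds change, on both sides. In the propyl member C1 carries the propyl chain through its terminal methylene carbon. In the 4-(methoxycarbonyl)phenyl member C1 carries a carbon of the phenyl ring, and the ester group stands on the para carbon of that ring.

Right-hand side less left-hand side, taken between the reactant and the product, each at its lowest located minimum: that is either member's reaction energy; the same structures, optimised at B3LYP-D3(BJ)/def2-SVP, are used for both kinds of energy, and the harmonic frequencies come from that level; a difference of 1.0 kcal/mol or less is too close to call; above that, the lower reaction energy is the more negative or less positive one; what is compared throughout is the reaction energy at B3LYP-D3(BJ)/def2-SVP in the gas phase; free energy is meant at 298.15 K, with each molecule as an ideal gas at 1 atm.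

For the reaction energy in electronic energy the calculation returns -40.4 kcal/mol for the propyl member and -43.3 kcal/mol for the 4-(methoxycarbonyl)phenyl member: the 4-(methoxycarbonyl)phenyl member is lower in reaction energy by 2.9 kcal/mol.

The reaction energies in free energy are -37.6 kcal/mol (the propyl member) and -39.4 kcal/mol (the 4-(methoxycarbonyl)phenyl member); the difference comes to 1.8 kcal/mol, and the lower value belongs to the 4-(methoxycarbonyl)phenyl member.

Run the 4-(methoxycarbonyl)phenyl member's reaction forwards and the propyl member's backwards, on paper: the energy of that exchange is the 4-(methoxycarbonyl)phenyl member's reaction energy less the propyl member's.

The step from electronic energy to free energy changes the reaction energy of the propyl member by +2.8 kcal/mol and that of the 4-(methoxycarbonyl)phenyl member by +3.9 kcal/mol; the difference reads -2.9 kcal/mol in electronic energy and -1.8 kcal/mol in free energy and so changes by 1.1 kcal/mol.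

From 98 reactions of this class 112 pairs were formed and counted: one reaction energy shifts by 3.9 kcal/mol and a pair's difference by 0.6 kcal/mol (median sizes); in eight pairs out of ten the difference changes by 1.1 kcal/mol at most; a lower member can be named in electronic energy in 81 pairs: in free energy the same member is lower in 78, the other in none, and the call is too close in 3; this pair is part of that count.

Looking ahead to the next pair of this class, take the difference as it stands in electronic energy and use that value in free energy: eight pairs out of ten stay within 1.1 kcal/mol; the lower member stays the lower in 78 of 81 pairs that can be ranked; the 0.6 kcal/mol of a difference compares with 3.9 kcal/mol for a reaction energy on its own: at least double; the 1.1 kcal/mol reflects how the differences scatter, not how accurate the harmonic treatment is.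

Carried over unchanged, this pair's difference would be off by 1.1 kcal/mol, within the 1.1 kcal/mol allowed; the ranking is the same both times: the 4-(methoxycarbonyl)phenyl member lies lower in electronic energy and in free energy.

How often such an estimate holds was counted on some computed cases of the class; for further cases it may hold less often.

The electronic reaction energies are better taken from ωB97M-V/def2-TZVP, which on the same geometries gives -48.9 kcal/mol for the propyl member and -51.0 kcal/mol for the 4-(methoxycarbonyl)phenyl member.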